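Take this step, `C=[C:7](/[N:5]=[CH:9]/N)[O:1]O>>C=[C:7]=[N:5][C@H:9](N)[O:1]O`: which bonds have to be made and broken? C9-O1 has to be made and C7-O1 has to be broken, while C9-N5 and C7-N5 change their order. Its class: steps of two public data sets, computed anew, in which bonds between the same elements form, break and change their order in the same pattern.

What are you looking at on the left? `C=[C:7](/[N:5]=[CH:9]/N)[O:1]O` is an open-chain molecule with no ring anywhere. Read it from the end: a terminal methylene group is double-bonded to C7, C7 is single-bonded to N5, N5 is double-bonded to C9, and C9 carries one hydrogen and an amino group. C7 has a third substituent: the hydroperoxy group, tied on through O1, with a hydrogen on its terminal oxygen.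

So what has to happen? The hydroperoxy group passes from C7 to C9, across N5, and it stays whole as drawn, with its oxygen-oxygen bond in place. C7-O1 breaks and C9-O1 forms. C9-N5 drops to a single bond, and C7-N5 rises to a double bond. At the saddle point the reacting atoms C7, N5, C9 and O1 form a ring of four atoms.

What is new in the product, `C=[C:7]=[N:5][C@H:9](N)[O:1]O`? C7 now stands between two double bonds, one to the methylene carbon and one to N5. C9 now bears four different groups: its hydrogen, the amino group, N5 and O1. That makes it a stereocentre, drawn with one definite configuration.

Both barriers are electronic energies in the gas phase, counted from the minimum at the reactant end of the path, on geometries from B3LYP-D3(BJ)/def2-SVP. At M06-2X/def2-TZVP this step's barrier is 53.9 kcal/mol, at ωB97M-V/def2-TZVP 50.1 kcal/mol: a move by -3.8 kcal/mol. The class's own record, 72 steps computed alike: a median move of -3.7 kcal/mol, eight of ten from -4.5 kcal/mol to -2.5 kcal/mol: this step lies inside that span. For a next step of this class computed alike: add the class's median to the barrier at M06-2X/def2-TZVP and allow for 1.2 kcal/mol: in eight of ten or more of these steps the sum lay that near the barrier at ωB97M-V/def2-TZVP. On this step itself 53.9 kcal/mol with the median added gives 50.2 kcal/mol, 0.1 kcal/mol from the 50.1 kcal/mol at ωB97M-V/def2-TZVP: within that allowance; without the median added the miss is 3.8 kcal/mol; this step is one of the 72 steps counted.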